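Question: for the ring expansion `C#C[C:8]#[C:6][C@H:2]1C[O:7]1>>C#C[C:8]1=[C:6]=[CH:2]C[O:7]1`, what did a forecast made from the structures alone say about the barrier, the two changing carbon-oxygen distances and the position of the transition state, and what does the calculation give?

The forecaster could see the reactant `C#C[C:8]#[C:6][C@H:2]1C[O:7]1`, the product `C#C[C:8]1=[C:6]=[CH:2]C[O:7]1` and the list of bonds that change. It could see no energy, no distance and no bond order. As drawn, O7 sits in a three-membered ring with C2 in the reactant and in a five-membered ring in the product. C2-O7 breaks and C8-O7 forms. The reacting atoms C2, C6, C8 and O7 make up a ring of four atoms at the transition state.

The forecaster reasoned that the old carbon-oxygen bond would be costly to give up. It reasoned that the alkyne carbon receiving the oxygen was linear and distant, so that the chain should have to bend sharply before any bonding could begin. The forecaster judged that the neighbouring alkyne and the terminal ethynyl group would give only slight help to the separating charges. On these reasons a high barrier was expected. The forecaster thought the cyclic product, with its cumulated double bonds, would itself be an uncomfortable structure, so that the saddle point should come only after considerable reorganisation of the bonds. It therefore expected a late transition state, with the old bond well stretched, and it expected the new bond to be fairly advanced.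

The energies at B97-D3/def2-mSVP are electronic energies in the gas phase, each side as the set optimised it: the energies and the saddle point come from the data set of Grambow, Pattanaik and Green, which checked that the motion of the imaginary mode fits the bonds that change and reports no path followed down from the saddle point. Ours, at B3LYP-D3(BJ)/def2-SVP on the set's geometries, are the bond orders (Wiberg, IAO basis), the IAO charges and any energy named at that level.

At the saddle point the calculation gives C8-O7 at 1.97 Å and C2-O7 at 2.08 Å at the transition state. For reference, it gives C2-O7 measuring 1.45 Å in the reactant and C8-O7 measuring 1.37 Å in the product. The bond orders at the same geometry show a bond order of 0.49 for C8-O7 at the transition state and a bond order of 0.28 for C2-O7. On how far each has come: C8-O7 has made 41% of its change in bond order, and C2-O7 has made 80% of its change in bond order. As a single figure for both, on average the two forming and breaking bonds stand at 60% of their change in bond order. The carbon chain between them shows a bond order of 1.90 for C8-C6 and a bond order of 1.46 for C6-C2. The oxygen carries -0.38 e on O7 in the reactant and -0.48 e on O7 at the transition state.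

Now the energies. The calculation gives a barrier of 58.4 kcal/mol above the reactant. For the step as a whole it gives a reaction energy of 15.6 kcal/mol. For the way back it gives a reverse barrier above the product that comes to 42.9 kcal/mol.

The verdicts, item by item. On the forming bond: the blind forecast of 1.90 Å for C8-O7 at the transition state came out 0.07 Å too short, which counts as a hit. On the breaking bond: the forecast of 2.10 Å for C2-O7 came out 0.02 Å too long, which counts as a hit. On the position of the saddle point: the blind forecast that the transition state would be late holds: the saddle point is late. On the height: the blind forecast of 55.0 kcal/mol for the barrier came out 3.4 kcal/mol too low. A second calculation, at the more reliable ωB97M-V/def2-TZVP//B3LYP-D3(BJ)/def2-SVP, gives this step a forward barrier of 69.6 kcal/mol.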